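On the left of `C[B:9](C)[C@H:6]1[CH:8]=[CH:2][CH:5]=[C:4]1c1ccc(Br)cc1>>C[B:9](C)[C@@:4]1(c2ccc(Br)cc2)[CH:6]=[CH:8][CH:2]=[CH:5]1` a dimethylboryl group sits on C6 and a para-bromophenyl group sits on the adjacent ring carbon C4. C6 is the one saturated ring carbon and also bears a hydrogen, while C4 is an alkene carbon that bears no hydrogen. The step drawn here, read from left to right, is a [1,5]-sigmatropic shift of a boryl group around a cyclopentadiene ring.

The reactant ring has five atoms, in the sequence C6, C8, C2, C5, C4, and it closes through the bond from C4 back to C6. Its two double bonds are C8-C2 and C4-C5, joined through the single bond C5-C2. Boron B9 has three substituents as drawn: two methyl groups and the ring carbon C6. It also has three substituents in the product, two of them the same methyl groups. The two methyl groups, the bromine and the aryl ring stand outside the list of changing bonds, and the aryl group stays on C4 throughout.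

In this step B9-C6 breaks and B9-C4 forms. Within the ring, C4-C5 drops to a single bond and C2-C8 drops to a single bond, while C6-C8 rises to a double bond and C5-C2 rises to a double bond. The ring keeps its five atoms and its two double bonds, now placed differently. New in the product `C[B:9](C)[C:4]1(c2ccc(Br)cc2)[CH:6]=[CH:8][CH:2]=[CH:5]1` is a saturated, quaternary C4 that bears the dimethylboryl group and the para-bromophenyl group on one carbon, and C6 is now an alkene carbon that retains its hydrogen.

Electronic energies in the gas phase, barriers from the reactant at its lowest located minimum; both levels on geometries from B3LYP-D3(BJ)/def2-SVP. At B3LYP-D3(BJ)/def2-SVP this step's barrier is 9.7 kcal/mol, at ωB97M-V/def2-TZVP 7.5 kcal/mol: a move by -2.2 kcal/mol. Over 38 steps of the class, computed alike, that change has a median of -1.2 kcal/mol; its middle eight tenths run from -2.2 kcal/mol to -0.5 kcal/mol: this step lies at the lower edge of that span. A next step of this class computed alike: its barrier at B3LYP-D3(BJ)/def2-SVP plus the class's median, give or take 1.0 kcal/mol, is what to expect at ωB97M-V/def2-TZVP: it held in eight of ten or more of these steps. For this step the sum is 8.5 kcal/mol and the barrier at ωB97M-V/def2-TZVP 7.5 kcal/mol: 1.0 kcal/mol apart, within the allowance; taken as it is, the barrier at B3LYP-D3(BJ)/def2-SVP misses that at ωB97M-V/def2-TZVP by 2.2 kcal/mol; this step is one of the 38 steps counted.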